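As drawn, `C/[C:2](C(=[OH+])[CH:4]=[CH2:5])=[CH:3]\Cl>>C[C:2]1=C(O)[CH+:4][CH2:5][C@@H:3]1Cl` carries a methyl group on C2, a chlorine and a hydrogen on C3, a single hydrogen on C4 and two hydrogens on C5. As drawn, from left to right, this step is a Nazarov cyclisation. The reactant is an open chain of five carbons, running C5, C4, an unlabelled central carbon, C2 and C3. The central carbon is double-bonded to an oxygen that bears a hydrogen and the formal positive charge. Its two neighbours, C4 and C2, each belong to a carbon-carbon double bond. C5-C4 is an unsubstituted vinyl arm with a methylene end at C5. C2-C3 is the substituted arm, with the methyl group on its inner carbon C2 and the chlorine on its outer carbon C3. Across the C2-C3 double bond, the chlorine is drawn cis to the methyl group and trans to the central carbon. The chain ends, C3 and C5, share no bond in the reactant. In this step C5-C3 forms and joins them. C5-C4 drops to a single bond, and C2-C3 drops to a single bond. The product is a five-membered carbocycle. Its oxygen is a neutral hydroxyl group on the central carbon, a new double bond joins that carbon to C2, the formal positive charge stands on C4, and C3 is a stereocentre. The geometries come from B3LYP-D3(BJ)/def2-SVP; the barriers, electronic energies in the gas phase, count from the reactant at its lowest located minimum. Between B3LYP-D3(BJ)/def2-SVP and ωB97M-V/def2-TZVP this step's barrier moves by -1.2 kcal/mol: from 18.3 kcal/mol to 17.1 kcal/mol. That move has a median of -1.2 kcal/mol in its class (130 steps computed alike) and runs from -3.5 kcal/mol to +0.6 kcal/mol in eight of ten: this step lies inside that span. For a next step of this class computed alike: add the class's median to the barrier at B3LYP-D3(BJ)/def2-SVP and allow for 2.3 kcal/mol: in eight of ten or more of these steps the sum lay that near the barrier at ωB97M-V/def2-TZVP. For this step the sum is 17.1 kcal/mol and the barrier at ωB97M-V/def2-TZVP 17.1 kcal/mol: 0.0 kcal/mol apart, within the allowance; without the median added the miss is 1.2 kcal/mol; this step is one of the 130 steps counted.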